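Two partners, one drawn change: `c1ccc(cc1)N(C(c1[c:3](c2ccc(cc2nc1)Cl)[O-:8])=O)C.C=C[CH2:2][Br:9]>>n1c2cc(ccc2[c:3](c(c1)C(N(c1ccccc1)C)=O)[O:8][CH2:2]C=C)Cl.[Br-:9]`. The forecaster thought the oxygen anion O8 would attack the allylic carbon C2 and expel bromide.

In the substrate, O8 is bonded to C3 and bears the formal negative charge. The ring carbon next to C3 carries an amide, whose nitrogen bears a methyl and a phenyl group. The ring system is a quinoline with one chlorine on its benzo ring. In the allyl bromide, C2 is the methylene carbon, bonded to Br9 and to the vinyl group. One bond forms, O8-C2, and one breaks, C2-Br9.

The forecaster reasoned that the negative charge on O8 would spread into the quinoline ring and the neighbouring amide carbonyl. It reasoned that this would make O8 a weaker nucleophile than plain phenoxide and would raise the barrier. The forecaster argued that the vinyl group next to C2 would stabilise the transition state, and it thought that bromide would be a good leaving group. The forecaster judged that a step releasing energy should have a somewhat early transition state, and it thought that the weakened nucleophile would push the geometry toward a fairly even one. It expected O8-C2 to stay clearly longer than a finished ether bond, and it expected C2-Br9 to be stretched beyond its length in the reactant.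

The step is a substitution of halide by an aryloxide.

OrbMol v2 (a neural network potential) gave energies and structures. Energies are gas-phase electronic energy, measured from the partners' complex, unless said otherwise.

The calculation gives this displacement a 19.6 kcal/mol barrier. The blind guess of 12.0 kcal/mol for the barrier lies 7.6 kcal/mol under the calculated value. The barrier is that of one starting conformer.

Now the picture at the transition state. GFN2-xTB provided both the charges and the Wiberg bond orders. Bond by bond, the computation yields a bond order of 0.40 for O8-C2 at the saddle, a bond order of 0.33 for C2-Br9 and a bond order of 1.30 for C3-O8.

For the new ether bond, the calculated structures show O8-C2 measuring 1.45 Å at the product end and O8-C2 measuring 1.91 Å at the saddle point. The forecast of 2.00 Å for O8-C2 is 0.09 Å longer than the calculated value.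

The carbon-bromine bond comes next. Here the optimised structures have C2-Br9 at 1.98 Å at the reactant end of the path and C2-Br9 measuring 2.67 Å at the transition state. The forecast of 2.35 Å for C2-Br9 is 0.32 Å shorter than the calculated value. The potential approximates ωB97M-V with def2-TZVPD.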